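How large is the barrier of this step, and what should I allow for on a next step of its kind?

Start with the drawing, `O=[S:7]1(=O)[CH2:5][CH:2]=[CH:6][C:10](Br)=[CH:1][CH2:9]1>>O=[S:7]=O.Br/[C:10](=[CH:6]/[CH:2]=[CH2:5])[CH:1]=[CH2:9]`, and with the groups at its reacting atoms. In `O=[S:7]1(=O)[CH2:5][CH:2]=[CH:6][C:10](Br)=[CH:1][CH2:9]1`, S7 bears two oxo oxygens and is bonded to two ring carbons, C5 and C9, each a methylene group. The step drawn here, read from left to right, is a cheletropic loss of sulfur dioxide from a 2,7-dihydrothiepine 1,1-dioxide to a hexa-1,3,5-triene whose middle double bond is cis along the chain.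

The ring as drawn has seven atoms. Its two double bonds join C2 to C6 and C10 to C1, and each stands beside a methylene carbon: C2 is bonded to C5, and C1 to C9. A bromine atom sits on C10, the one ring carbon that carries no hydrogen.

Two bonds break, C5-S7 and C9-S7, and S7 departs with its two oxygens as `O=S=O`. In the same step, C5-C2, C6-C10 and C1-C9 each rise to a double bond, while C2-C6 and C10-C1 each drop to a single bond. In the open chain `[CH2:5]=[CH:2]/[CH:6]=[C:10](/Br)[CH:1]=[CH2:9]`, the middle double bond, C6-C10, bears the bromine at C10, and C5 and C9 are now methylene ends.

Electronic energies in the gas phase, barriers from the reactant at its lowest located minimum; both levels on geometries from B3LYP-D3(BJ)/def2-SVP. This step's barrier reads 18.7 kcal/mol at B3LYP/def2-SVP and 20.3 kcal/mol at B3LYP-D3(BJ)/def2-SVP, a move by +1.6 kcal/mol. Of its class 109 steps are computed alike: for them that move has a median of +1.6 kcal/mol, and eight of ten lie between +0.8 kcal/mol and +1.8 kcal/mol: this step lies inside that span. For a next step of this class computed alike, add the class's median to its barrier at B3LYP/def2-SVP and allow 0.8 kcal/mol either way for the barrier at B3LYP-D3(BJ)/def2-SVP: of the steps counted, eight of ten or more bear that out. If nothing is added, this step's barrier at B3LYP/def2-SVP is 1.6 kcal/mol off the one at B3LYP-D3(BJ)/def2-SVP; the class's median added gives a sum of 20.3 kcal/mol, 0.0 kcal/mol away: within the allowance. None of the 109 steps counted is this step. B3LYP-D3(BJ)/def2-SVP puts this step's barrier too low: on the same geometries ωB97M-V/def2-TZVP gives 37.5 kcal/mol.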